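`C[N+:5](C)([CH2-:4])[CH2:1][CH2:2]C(F)(F)F`

Let us begin with what hangs on the atoms we care about. C4 is a methylene carbon with a formal negative charge, and it sits on N5, which carries the formal positive charge and two methyl groups. N5 also holds C1, and C1 is joined to C2, which bears the trifluoromethyl group and the hydrogen H2. We write the step on the board: `C[N+:5](C)([CH2-:4])[CH2:1][CH2:2]C(F)(F)F>>C[N:5](C)[CH3:4].FC(F)(F)[CH:2]=[CH2:1]`. The step drawn here, read from left to right, is an alpha',beta elimination of a free ammonium ylide over five centres, the ylide carbon taking the beta hydrogen, giving an alkene and a tertiary amine. Reading the two sides, we see that H2-C4 forms, H2-C2 breaks and C1-N5 breaks, while C2-C1 rises to a double bond.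

The saddle point and the minima on both sides are optimised at B3LYP-D3(BJ)/def2-SVP in gas phase, and every other level here is a single point on those geometries. So we have questions for the board. How high is the barrier at the geometry's own level? What is the reaction energy? And what do the other levels give for this one saddle point?

Energies are given in electronic energy at B3LYP-D3(BJ)/def2-SVP in the gas phase, unless something else is named, and a barrier is counted from the reactant at its lowest located minimum. For our ylide, the calculation gives a barrier in electronic energy above the reactant at its lowest located minimum at B3LYP-D3(BJ)/def2-SVP in the gas phase that comes to 2.4 kcal/mol. Between the two sides of the arrow we have a reaction energy of -38.6 kcal/mol in electronic energy between the separate, relaxed molecules of the two sides at B3LYP-D3(BJ)/def2-SVP in the gas phase.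

Now we take the other levels one at a time. The saddle point has a barrier in electronic energy above the reactant at its lowest located minimum at B3LYP/6-31G(d)//B3LYP-D3(BJ)/def2-SVP in the gas phase that comes to 2.2 kcal/mol. For the two sides we write down a reaction energy of -47.6 kcal/mol in electronic energy between the separate, relaxed molecules of the two sides at B3LYP/6-31G(d)//B3LYP-D3(BJ)/def2-SVP in the gas phase. Going from B3LYP-D3(BJ)/def2-SVP to B3LYP/6-31G(d)//B3LYP-D3(BJ)/def2-SVP, in electronic energy in the gas phase, moves the barrier, counted from the reactant at its lowest located minimum, by 0.2 kcal/mol, which counts as about the same.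

Next, our elimination shows a barrier in electronic energy above the reactant at its lowest located minimum at B3LYP-D3(BJ)/6-31G(d)//B3LYP-D3(BJ)/def2-SVP in the gas phase that comes to 2.6 kcal/mol. Its two sides are separated by a reaction energy of -40.1 kcal/mol in electronic energy between the separate, relaxed molecules of the two sides at B3LYP-D3(BJ)/6-31G(d)//B3LYP-D3(BJ)/def2-SVP in the gas phase. Going from B3LYP-D3(BJ)/def2-SVP to B3LYP-D3(BJ)/6-31G(d)//B3LYP-D3(BJ)/def2-SVP, in electronic energy in the gas phase, moves the barrier, counted from the reactant at its lowest located minimum, by 0.2 kcal/mol, which counts as about the same.

Two levels remain, each with a functional and a basis set of its own. We begin with M06-2X/def2-TZVP, which yields a barrier in electronic energy above the reactant at its lowest located minimum at M06-2X/def2-TZVP//B3LYP-D3(BJ)/def2-SVP in the gas phase that comes to 8.2 kcal/mol. On the two sides of the arrow it yields a reaction energy of -36.2 kcal/mol in electronic energy between the separate, relaxed molecules of the two sides at M06-2X/def2-TZVP//B3LYP-D3(BJ)/def2-SVP in the gas phase. Going from B3LYP-D3(BJ)/def2-SVP to M06-2X/def2-TZVP//B3LYP-D3(BJ)/def2-SVP, in electronic energy in the gas phase, raises the barrier, counted from the reactant at its lowest located minimum, by 5.8 kcal/mol.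

Last on the board, the same saddle point carries a barrier in electronic energy above the reactant at its lowest located minimum at ωB97X-D/6-311+G(d,p)//B3LYP-D3(BJ)/def2-SVP in the gas phase that comes to 6.9 kcal/mol. For the whole step we note a reaction energy of -36.7 kcal/mol in electronic energy between the separate, relaxed molecules of the two sides at ωB97X-D/6-311+G(d,p)//B3LYP-D3(BJ)/def2-SVP in the gas phase. Going from B3LYP-D3(BJ)/def2-SVP to ωB97X-D/6-311+G(d,p)//B3LYP-D3(BJ)/def2-SVP, in electronic energy in the gas phase, raises the barrier, counted from the reactant at its lowest located minimum, by 4.5 kcal/mol.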